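Bonds to make and break in `[CH:9]#[N+:2][O-:6].C1C[C:1](=[O:7])C1>>C1C[C:1]2(C1)[O:6][N:2]=[CH:9][O:7]2`: C9-O7 forms and O6-C1 forms, both in the same step. Nothing is drawn as breaking outright. O7-C1, the double bond of the ketone, drops to a single bond. C9-N2 drops from a triple bond as drawn to a double bond as drawn, and it remains in the product as the one double bond of the new ring. N2-O6 is drawn single on both sides. Formal charges, for the record: N2 carries a plus and O6 a minus in the reactant as drawn, and the product is drawn with no charges at all.

Walk around the reacting atoms: C9, N2, O6, C1, O7, and back to C9. At the transition state these form a ring of five atoms, and that holds for every member of this series.

Now the partners, one at a time. In `[CH:9]#[N+:2][O-:6]` the three atoms C9, N2 and O6 make a chain, and both of its ends take a new bond: C9 goes to O7, O6 goes to C1. The other partner, `[O:7]=[C:1]1CCC1`, brings the pair O7 and C1. Its C1 sits in a four-membered ring with three methylene carbons, and that ring survives untouched in `[CH:9]1=[N:2][O:6][C:1]2(CCC2)[O:7]1`. C1 then belongs to two rings and carries two oxygens, O6 and O7.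

What differs from member to member? The ketone is the same in all five. Only the group on C9 changes. The hydrogen member is the one above, and the others start from `[O-:6][N+:2]#[C:9]C(F)(F)F` for trifluoromethyl, `[O-:6][N+:2]#[C:9]Cl` for chloro, `[O-:6][N+:2]#[C:9]Br` for bromo and `C[C:9]#[N+:2][O-:6]` for methyl. The group is bonded directly to a reacting atom, C9, the atom that takes the new bond to O7. In the chloro product, `Cl[C:9]1=[N:2][O:6][C:1]2(CCC2)[O:7]1`, the chlorine is still on C9, and C9 lies between N2 and O7 in the new ring. Counted along that ring, the group stands three bonds from C1 and three bonds from O6.

Grouping as drawn: ring size and reacting atoms separate nobody, so the only handle is the atom joined to C9. That atom is carbon in the trifluoromethyl and methyl members, a halogen in the chloro and bromo members, and hydrogen in the hydrogen member. Call these the carbon pair, the halogen pair and the lone member. Inside the carbon pair the difference lies one atom further out, with three fluorines on one carbon and three hydrogens on the other. Inside the halogen pair it is the halogen itself.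

Open questions for these notes. How high is the climb to the transition state in each member? Do the two pairs stay side by side in the barrier order? Which other quantity changes along with the barrier: how far the new bonds have come, how evenly they change, or the energy between the two ends of the reaction?

Convention for all energies below: unless something else is named, an energy here is an electronic energy at ωB97M-V/def2-TZVP on geometries from B3LYP-D3(BJ)/def2-SVP in the gas phase, and a barrier is counted from the separated molecules. How high are the climbs? In rising order of the barrier in electronic energy above the separated molecules at ωB97M-V/def2-TZVP//B3LYP-D3(BJ)/def2-SVP in the gas phase: the chloro member, 10.5 kcal/mol; the methyl member, 12.1 kcal/mol, and the bromo member, 12.4 kcal/mol, about the same; the trifluoromethyl member, 15.0 kcal/mol; the hydrogen member, 16.4 kcal/mol. The spread across the series comes to a range of 5.9 kcal/mol between the lowest and the highest value of the barrier in electronic energy above the separated molecules at ωB97M-V/def2-TZVP//B3LYP-D3(BJ)/def2-SVP in the gas phase in the series. Beside it stands a range of 6.0 kcal/mol between the lowest and the highest value of the barrier in electronic energy above the separated molecules at B3LYP-D3(BJ)/def2-SVP in the gas phase in the series.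

Next quantity, the bonds at the saddle point, and for those I need one definition: by bond order is meant the Wiberg bond order in the IAO basis, at B3LYP-D3(BJ)/def2-SVP. Where on the path does the saddle point stand? The transition state is early in all five members.

Now the two new bonds, member by member. Take the hydrogen member: at the transition state of the hydrogen member, C9-O7 and O6-C1 are about equally far along, and on average the two forming bonds stand at 30% of their change in bond order at the transition state of the hydrogen member. The trifluoromethyl member gets its two bonds spelled out: C9-O7 has covered 33% of the way to its product bond order at the transition state of the trifluoromethyl member, and O6-C1 has covered 25% of the way to its product bond order. Its average is worth keeping too: on average the two forming bonds stand at 29% of their change in bond order. Over to its partner in the carbon pair, where at the transition state of the methyl member, O6-C1 and C9-O7 are about equally far along, and on average the two forming bonds stand at 31% of their change in bond order at the transition state of the methyl member. In the halogen pair, at the transition state of the chloro member, C9-O7 and O6-C1 are about equally far along, and on average the two forming bonds stand at 28% of their change in bond order at the transition state of the chloro member. The bromo case reads alongside it: C9-O7 and O6-C1 are about equally far along at the transition state of the bromo member, and on average the two forming bonds stand at 29% of their change in bond order at the transition state of the bromo member.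

How evenly do the two bonds change? One number per member speaks to that. The carbon pair comes with a synchronicity of 0.87 at the transition state of the trifluoromethyl member and a synchronicity of 0.97 at the transition state of the methyl member. The halogen pair comes with a synchronicity of 0.98 at the transition state of the chloro member and a synchronicity of 0.99 at the transition state of the bromo member. For the lone member there is a synchronicity of 0.92 at the transition state of the hydrogen member.

Last quantity. Every member ends in the same new ring with its group still on C9, and the question is what the whole step comes to between its two ends. In rising order of the reaction energy in electronic energy between the separate, relaxed molecules of the two sides at ωB97M-V/def2-TZVP//B3LYP-D3(BJ)/def2-SVP in the gas phase: the chloro member, -46.7 kcal/mol; the bromo member, -43.3 kcal/mol; the trifluoromethyl member, -41.5 kcal/mol; the methyl member, -39.4 kcal/mol; the hydrogen member, -37.4 kcal/mol. Does the reaction energy go along with the barrier here?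

Among the five members, in eight of the nine pairs that differ in both, the lower barrier in electronic energy above the separated molecules at ωB97M-V/def2-TZVP//B3LYP-D3(BJ)/def2-SVP in the gas phase goes with the lower reaction energy between the separate, relaxed molecules of the two sides, in the other one with the higher.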